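`CC(C)O[C:6](/[CH:3]=[N:9]/C)=[N+:8]=[N-:5]`

How far along its path does the saddle point of this step lie, and where does that place the step among its like?

Start with the groups on the reacting atoms as drawn. C6 carries an isopropoxy group, attached through its oxygen, and it is bonded to C3 on one side and to the diazo nitrogen N8 on the other. C3 carries one hydrogen and is joined by a double bond to N9, which bears a methyl group. C3 is therefore the imine carbon, and it stands right next to the diazo carbon C6. N8 and N5 make up the diazo unit: N8 has the formal positive charge, and N5, at the end of the chain, has the formal negative charge and carries no group. Read along the chain, the atoms run N9, C3, C6, N8, N5, so its two ends are the nitrogen with the methyl group and the bare terminal nitrogen.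

The reaction as drawn is `CC(C)O[C:6](/[CH:3]=[N:9]/C)=[N+:8]=[N-:5]>>CC(C)O[c:6]1[cH:3][n:9](C)[n:5][n:8]1`.

The step drawn here, read from left to right, is a ring closure of an alpha-diazoimine to a 1,2,3-triazole.

The two ends of the chain meet. N9-N5 forms, and it is the one new bond of the step; no bond breaks. It joins the nitrogen with the methyl group to the nitrogen at the end of the diazo unit. In the product, N9, C3, C6, N8 and N5 make up a five-membered ring. Written with alternating bonds, this ring shows three further changes: C3-C6 rises to a double bond, and N9-C3 and C6-N8 each drop to a single bond. The groups stay where they were. The isopropoxy group remains on C6, the hydrogen on C3 and the methyl group on N9, while N8 and N5 stand in the ring with no group on either. The formal charges of the diazo unit are gone, and the product is drawn with none.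

Counted from the minimum at the reactant end of the path, the energies are electronic, at B3LYP-D3(BJ)/def2-SVP in the gas phase; how far a bond has come is measured by the share made of its change in Wiberg bond order from end to end of the path. 6.1 kcal/mol is the barrier, -30.8 kcal/mol the reaction energy. The saddle point has N9-N5 at 2.37 Å (bond order 0.28). At the saddle point the forming bond has come 16% of its way; its class, 54 steps computed alike, has a median of 20%, with eight of ten from 16% to 23%: this step lies at the lower edge of that span. These steps split at their median reaction energy, -22.4 kcal/mol: the more downhill half has its saddle points at a median of 19%, the other half at 21%: in this class the bonds have come less far at the saddle points of the more downhill steps; this step is of the more downhill half. Over 87 classes computed alike the classes' saddle points lie at a median of 27% in the most downhill third of the classes, by their median reaction energies (-107.9 kcal/mol to -31.5 kcal/mol), of 39% in the middle third and of 51% in the third at the uphill end (-9.5 kcal/mol to +39.7 kcal/mol); this step's class, at -22.4 kcal/mol, stands in the middle third; for related steps textbooks know this direction, the more downhill the earlier the saddle point, as the Hammond postulate.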